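Let us read the step off the drawing before any energy comes in. The reactant is `C/C=C(C)/C(C)=N/N`, with labels `C[C:6](=[N:3]\N)/[C:1](C)=[CH:9]/C`. What sits on the reacting atoms? C6 carries a methyl group and is doubly bonded to N3, and N3 in turn bears an amino group. C1, the neighbour of C6, also carries a methyl group and is doubly bonded to C9, which holds one hydrogen and one methyl group. You have a chain of four atoms, N3, C6, C1 and C9, with a double bond at each end.

Now look at the product, `C[C:1]1=[C:6](C)[N:3](N)[C@@H:9]1C`. What has to happen? C9-N3 forms, and that closes a ring. C1-C9 drops to a single bond. C6-C1 rises to a double bond. C6-N3 drops to a single bond. At the saddle point the reacting atoms form a ring of four atoms. C9 becomes a stereocentre in the product, still bearing its methyl group, and N3 keeps its amino group.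

The saddle point and the minima on both sides of it were optimised at B3LYP-D3(BJ)/def2-SVP; each of the other levels is a single point on those structures. What is open, then? How high is the climb to this saddle point? How far does that number move when the level changes? And what does each level make of the product against the reactant?

One convention before the energies: the level is B3LYP-D3(BJ)/def2-SVP in the gas phase and the energies are given in electronic energy, unless something else is named; a barrier is counted from the minimum at the reactant end of the path.

On to the barriers: keeping the structures of the saddle point and of the minima on both sides as B3LYP-D3(BJ)/def2-SVP gave them, the barrier in electronic energy above the minimum at the reactant end of the path in the gas phase is 36.8 kcal/mol at B3LYP-D3(BJ)/def2-SVP, 36.5 kcal/mol at B3LYP/def2-SVP, 39.8 kcal/mol at M06-2X/def2-TZVP and 38.3 kcal/mol at ωB97M-V/def2-TZVP.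

What about the two ends of the path? The geometry's own level gives a reaction energy of 17.3 kcal/mol in electronic energy between the minima at the two ends of the path at B3LYP-D3(BJ)/def2-SVP in the gas phase. With the dispersion term left off, the calculation finds a reaction energy of 16.8 kcal/mol in electronic energy between the minima at the two ends of the path at B3LYP/def2-SVP//B3LYP-D3(BJ)/def2-SVP in the gas phase. Next in the row stands a reaction energy of 15.6 kcal/mol in electronic energy between the minima at the two ends of the path at M06-2X/def2-TZVP//B3LYP-D3(BJ)/def2-SVP in the gas phase. The fourth entry is a reaction energy of 14.3 kcal/mol in electronic energy between the minima at the two ends of the path at ωB97M-V/def2-TZVP//B3LYP-D3(BJ)/def2-SVP in the gas phase.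

Now you can take the shifts of the barrier, in the same order of levels. To begin, going from B3LYP-D3(BJ)/def2-SVP to B3LYP/def2-SVP//B3LYP-D3(BJ)/def2-SVP, in electronic energy in the gas phase, moves the barrier, counted from the minimum at the reactant end of the path, by 0.2 kcal/mol, which counts as about the same. Then, going from B3LYP-D3(BJ)/def2-SVP to M06-2X/def2-TZVP//B3LYP-D3(BJ)/def2-SVP, in electronic energy in the gas phase, raises the barrier, counted from the minimum at the reactant end of the path, by 3.0 kcal/mol. Finally, going from B3LYP-D3(BJ)/def2-SVP to ωB97M-V/def2-TZVP//B3LYP-D3(BJ)/def2-SVP, in electronic energy in the gas phase, raises the barrier, counted from the minimum at the reactant end of the path, by 1.6 kcal/mol.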